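Study note to self, one step: `CC[C@H:9]([CH2:6]C=O)[O:1][C:8](SC)=[S:5]>>CC/[CH:9]=[CH:6]/C=O.CS[C:8](=[O:1])[SH:5]`.

On seeing these structures the forecaster thought of a single cyclic event with no intermediate. The step drawn here, read from left to right, is a Chugaev elimination.

Reading the drawing: in `CC[C@H:9]([CH2:6]C=O)[O:1][C:8](SC)=[S:5]` C9 bears the ethyl group and O1, C6 bears H6 and the aldehyde group, and C8 joins O1 to S5 and a methylthio group. H6-S5 forms, H6-C6 breaks and C9-O1 breaks. C6-C9 rises to a double bond, O1-C8 rises to a double bond and C8-S5 drops to a single bond.

The barrier first. The forecaster reasoned that H6 should transfer more readily than a hydrogen on a plain alkyl chain, since it stands next to the carbonyl. It also expected the forming double bond to become conjugated with the aldehyde. Both effects should stabilise the transition state relative to a simple alkyl case. The forecaster assumed that the s-cis path would give back part of that help, though it should still lie below an unactivated case.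

Then the geometry. The forecaster pictured sulfur as a large, soft acceptor. It reasoned that the carbonyl would help the carbon-hydrogen bond along, so the hydrogen should sit partway across at the saddle point. It expected H6-C6 to be clearly stretched, and it expected H6-S5 to stay clearly longer than a finished sulfur-hydrogen bond. The forecaster concluded that the transition state should be neither very early nor product-like: central.

Now the energies. Here the level is ωB97M-V/def2-TZVP//B3LYP-D3(BJ)/def2-SVP in the gas phase, energies are told in electronic energy and a barrier is measured from the reactant at its lowest located minimum, save where something else is named. Height of the climb next: one set of structures, the saddle point and the minima on both sides as optimised at B3LYP-D3(BJ)/def2-SVP, gives a barrier in electronic energy above the reactant at its lowest located minimum in the gas phase of 32.0 kcal/mol at B3LYP-D3(BJ)/def2-SVP, 33.2 kcal/mol at B3LYP-D3(BJ)/6-31G(d), 35.1 kcal/mol at ωB97X-D/6-311+G(d,p), 37.8 kcal/mol at ωB97X-D/def2-SVP and 37.4 kcal/mol at ωB97M-V/def2-TZVP. The blind forecast of 31.0 kcal/mol for the barrier in electronic energy above the reactant at its lowest located minimum at ωB97M-V/def2-TZVP//B3LYP-D3(BJ)/def2-SVP in the gas phase turned out 6.4 kcal/mol too low. The overall balance comes to a reaction energy of 9.7 kcal/mol between the separate, relaxed molecules of the two sides, in electronic energy at ωB97M-V/def2-TZVP//B3LYP-D3(BJ)/def2-SVP in the gas phase. The barrier, counted from the reactant at its lowest located minimum, falls by 1.1 kcal/mol on the way from the gas phase into the SMD (solvation model based on density) continuum model of acetonitrile, at B3LYP-D3(BJ)/def2-SVP, in electronic energy. The barrier, counted from the reactant at its lowest located minimum, moves by 0.8 kcal/mol on the way from the gas phase into the SMD (solvation model based on density) continuum model of toluene, at B3LYP-D3(BJ)/def2-SVP, in electronic energy: the two values count as about the same.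

On to the structures along the path. Along the path the bonds change in one stage. The reacting atoms form a ring of six atoms at the transition state, s-cis, with the aldehyde oxygen on the same side of its bond to C6 as the forming double bond C6-C9.

The carbon side of the hydrogen runs through H6-C6 measuring 1.10 Å at the reactant end of the path and H6-C6 measuring 1.31 Å at the transition state. The forecast of 1.40 Å for H6-C6 turned out 0.09 Å too long, which counts as a hit. For the sulfur side the path shows H6-S5 measuring 1.35 Å at the product end of the path and H6-S5 measuring 1.71 Å at the transition state. On that distance, the forecast of 1.60 Å for H6-S5 turned out 0.11 Å too short. The third bond goes through C9-O1 measuring 1.45 Å at the reactant end of the path and C9-O1 measuring 2.00 Å at the transition state.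

How far has each bond come? Charges are IAO charges and bond orders are Wiberg bond orders in the IAO basis, at B3LYP-D3(BJ)/def2-SVP. The three bonds carry a bond order of 0.41 for H6-S5 at the transition state, a bond order of 0.48 for H6-C6 and a bond order of 0.35 for C9-O1. H6-S5 has covered 42% of the way to its product bond order, and H6-C6 has covered 46% of the way to its product bond order. C9-O1 has covered 60% of the way to its product bond order. The three forming and breaking bonds have made 50% of their change in bond order on average. The blind forecast that the transition state would be central holds: the transition state is central.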